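`CC(C)(C)[C:7]#[N+:5][N-:9]C.C[CH:4]=[CH2:1]`

In the structures as drawn, a tert-butyl group sits on C7 of `CC(C)(C)[C:7]#[N+:5][N-:9]C`, a methyl group sits on N9, and N5 stands between these two atoms. The formal charges are plus on N5 and minus on N9. The other partner, `C[CH:4]=[CH2:1]`, is an alkene with two unlike ends: C4 bears a methyl group and one hydrogen, and C1 is a methylene end. One way of joining them is drawn as `CC(C)(C)[C:7]#[N+:5][N-:9]C.C[CH:4]=[CH2:1]>>CC(C)(C)[C:7]1=[N:5][N:9](C)[C@@H:4](C)[CH2:1]1`.

Two orientations are open to these partners, and each closes a ring of five atoms. On the path named substituted carbon at nitrogen, C7-C1 forms and N9-C4 forms, giving `C[C@H:4]1[CH2:1][C:7](C(C)(C)C)=[N:5][N:9]1C`, in which the methyl-bearing ring carbon stands on N9. On the path named substituted carbon at carbon, C7-C4 forms and N9-C1 forms, giving `C[C@@H:4]1[CH2:1][N:9](C)[N:5]=[C:7]1C(C)(C)C`, in which the methyl-bearing ring carbon stands on the carbon that holds the tert-butyl group. On either path C1-C4 drops to a single bond. C7-N5 is drawn as a triple bond in the open partner and as a double bond in the ring. The atoms are the same in both cases, and the pairing of the ends is what separates the two paths.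

The forecaster reasoned that the alkene would act through the occupied orbital of its double bond, passing electrons into the empty orbital of the other partner. The forecaster thought that the occupied orbital would have its larger coefficient on C1, with the methyl group polarizing it away from C4. The forecaster reasoned that the accepting orbital would have its larger coefficient on C7. Pairing large with large should then join C7 to C1 and N9 to C4. The forecaster argued that the tert-butyl group would stand in the way of C4 bonding to C7, and that the methyl group on N9 would interfere far less. The forecaster expected that the substituted carbon at nitrogen path would have the lower barrier. The forecaster judged that each effect would be small for a single methyl group, and that a clear gap would remain.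

Unless something else is named, an energy here is an electronic energy at ωB97M-V/def2-TZVP on geometries from B3LYP-D3(BJ)/def2-SVP in the gas phase and a barrier is counted from the separated molecules. On the order of the two barriers, the blind forecast that the substituted carbon at nitrogen path would have the lower barrier holds: the barrier in electronic energy above the separated molecules at ωB97M-V/def2-TZVP//B3LYP-D3(BJ)/def2-SVP in the gas phase on the substituted carbon at nitrogen path, 5.4 kcal/mol, is lower than that on the substituted carbon at carbon path, 7.5 kcal/mol. The blind forecast of 2.5 kcal/mol for the gap by which the substituted carbon at nitrogen path would lie below the other, both barriers taken in electronic energy above the separated molecules at ωB97M-V/def2-TZVP//B3LYP-D3(BJ)/def2-SVP in the gas phase, came out 0.4 kcal/mol too large, which counts as a hit.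

What do the two saddle points look like? By bond order is meant the Wiberg bond order in the IAO basis, at B3LYP-D3(BJ)/def2-SVP. At each transition state the reacting atoms form a ring of five atoms, and each can be examined bond by bond. Starting with the pairing that joins C4 to N9, the optimised structure shows lengths of 2.35 Å for C7-C1 and 2.43 Å for N9-C4 at the transition state of the substituted carbon at nitrogen path. Here the two forming bonds have made 23% of their change in bond order on average, and at the transition state of the substituted carbon at nitrogen path, C7-C1 and N9-C4 are about equally far along. The other pairing, which joins C4 to C7, has at its saddle point lengths of 2.38 Å for C7-C4 and 2.34 Å for N9-C1 at the transition state of the substituted carbon at carbon path. In this structure the two forming bonds have made 25% of their change in bond order on average, and C7-C4 and N9-C1 are about equally far along at the transition state of the substituted carbon at carbon path. As for position along each reaction coordinate, the transition state is early in both paths.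

For the two orientations as a pair, the substituted carbon at nitrogen path is favoured over the substituted carbon at carbon path, of the paths computed. Put as a single margin, the barrier in electronic energy above the separated molecules at ωB97M-V/def2-TZVP//B3LYP-D3(BJ)/def2-SVP in the gas phase of the substituted carbon at carbon path lies 2.1 kcal/mol above that of the substituted carbon at nitrogen path.

What distinguishes the two transition states? On how far the making of the new bonds has gone, the mean share of their change in bond order that the two forming bonds have made at the transition state of the substituted carbon at nitrogen path, 23%, and that at the transition state of the substituted carbon at carbon path, 25%, are about the same. The balance between the two new bonds is a separate question, and here the synchronicity at the transition state of the substituted carbon at nitrogen path, 0.92, is smaller than that at the transition state of the substituted carbon at carbon path, 0.98. The two ring products offer another point of comparison, and the reaction energy in electronic energy between the separate, relaxed molecules of the two sides at ωB97M-V/def2-TZVP//B3LYP-D3(BJ)/def2-SVP in the gas phase on the substituted carbon at carbon path, -69.0 kcal/mol, is higher than that on the substituted carbon at nitrogen path, -71.9 kcal/mol. Beside the barriers given so far stands another pair: the barrier in electronic energy above the separated molecules at B3LYP-D3(BJ)/def2-SVP in the gas phase on the substituted carbon at carbon path, 3.8 kcal/mol, is higher than that on the substituted carbon at nitrogen path, 1.8 kcal/mol.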